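`[H]/N=[CH:8]\[NH:4][C:1](O)=[C:3](C)C`

How does the formimidoyl carbon C8 get from nitrogen to carbon when the ring it must close has only four atoms? Let us put the two drawings side by side: `[H]/N=[CH:8]\[NH:4][C:1](O)=[C:3](C)C>>[H]/N=[CH:8]\[C:3](C)(C)/[C:1](O)=[N:4]\[H]`.

In the reactant `[H]/N=[CH:8]\[NH:4][C:1](O)=[C:3](C)C`, C8 is bonded to N4, N4 is bonded to C1, and C1 is double-bonded to C3. C1 bears a hydroxyl group, C3 bears two methyl groups, and C8 is the carbon of an imine. In the product `[H]/N=[CH:8]\[C:3](C)(C)/[C:1](O)=[N:4]\[H]`, C8 sits on C3, which now has four carbon neighbours, and N4 is an imine nitrogen on C1. So we have two bonds to write down: C3-C8 forms and N4-C8 breaks. The skeleton between them changes too: N4-C1 rises to a double bond, and C1-C3 drops to a single bond. The four reacting atoms, C8, N4, C1 and C3, make up a ring at the saddle point.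

What do we want to know about that ring? How long are the two bonds to C8 there? Which of them has changed by the greater share? And where does the charge sit on the migrating carbon and its two partners?

On the distances, the calculation gives lengths of 2.25 Å for C3-C8 and 2.02 Å for N4-C8 at the transition state. Before we read any electronic quantity we fix our terms: the charges are IAO charges and the bond orders are of Wiberg's kind, in the IAO basis, at B3LYP-D3(BJ)/def2-SVP on the data set's geometries. The calculation gives a bond order of 0.24 for C3-C8 at the transition state and a bond order of 0.36 for N4-C8. On how these two compare, at the transition state, C3-C8 is less advanced than N4-C8. In shares, C3-C8 has made 24% of its change in bond order at the transition state, and N4-C8 has made 69% of its change in bond order. For the skeleton bonds the calculation finds a bond order of 1.20 for N4-C1 and a bond order of 1.28 for C1-C3. On the charges, the calculation gives C8 with a charge of 0.14 e, N4 with a charge of -0.57 e and C3 with a charge of -0.07 e.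

Does the saddle point look like one side or the other? The calculation says that on average the two forming and breaking bonds stand at 47% of their change in bond order, and the transition state is central.

Now we can ask how high this four-membered arrangement stands. For that, energies are given in electronic energy at B3LYP-D3/TZVP in the gas phase, unless something else is named, and a barrier is counted from the reactant as the data set optimised it on its own. The RGD1 data set gives the energies, at B3LYP-D3/TZVP; ours, on the set's geometries, are the bond orders and charges, at B3LYP-D3(BJ)/def2-SVP; the set assigned the saddle point to this reaction with a trained classifier, and it reports no path followed from it at a DFT level. For the forward step the calculation gives a 64.1 kcal/mol barrier in electronic energy at B3LYP-D3/TZVP in the gas phase (above the reactant as the data set optimised it on its own). How do the two sides compare? The calculation gives a reaction energy in electronic energy at B3LYP-D3/TZVP in the gas phase (between the molecules of the two sides, each as the data set optimised it on its own) that comes to -5.3 kcal/mol. For the way back, the calculation gives a 69.4 kcal/mol reverse barrier in electronic energy at B3LYP-D3/TZVP in the gas phase (above the product as the data set optimised it on its own).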